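Same two starting structures on all four paths: the diene `F/[CH:5]=[CH:7]/[CH:2]=[CH2:6]` and the alkene `CC(=O)/[CH:1]=[CH:4]/C(F)(F)F`, which carries an acetyl group on C1 and a trifluoromethyl group on C4. What differs is which end of the diene meets which alkene carbon, and then the name, endo or exo. C6 is the bare methylene end of the diene, C5 the end that carries the fluorine.

On the ortho paths the new bonds are C6-C4 and C5-C1, and the fluorine-bearing C5 lands next to the acetyl-bearing C1. On the meta paths the new bonds are C6-C1 and C5-C4, and C5 lands next to the trifluoromethyl-bearing C4. The remaining bookkeeping is shared: C2-C7 rises to a double bond, C6-C2 and C7-C5 each drop to a single bond, and the C1-C4 link drops to a single bond as well. The new ring in each drawn product has six carbons, with C2-C7 as its one double bond.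

The four products, by name: endo ortho gives `CC(=O)[C@@H]1[C@H](F)C=CC[C@H]1C(F)(F)F`, exo ortho gives `CC(=O)[C@H]1[C@H](F)C=CC[C@@H]1C(F)(F)F`, endo meta gives `CC(=O)[C@H]1CC=C[C@@H](F)[C@@H]1C(F)(F)F`, exo meta gives `CC(=O)[C@H]1CC=C[C@H](F)[C@@H]1C(F)(F)F`. Within a pair the same atoms are joined in the same order, and the two products differ in the stereo marks alone. At each transition state the reacting atoms form a ring of six atoms, and the acetyl carbonyl group is s-cis to the reacting C1-C4 double bond in all four cases.

Open questions for later me. Does the choice of which ends join show up in the barrier? Does endo against exo? How far has each new bond come at each transition state? And what do the reaction energies do alongside the barriers?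

New bonds to begin with, and a note on terms: the bond orders are of Wiberg's kind, in the IAO basis and the charges are IAO charges, at B3LYP-D3(BJ)/def2-SVP. Ortho pair now. C6-C4 has made 41% of its change in bond order at the transition state of the endo ortho path, and C5-C1 has made 23% of its change in bond order. Beside it, C6-C4 has made 41% of its change in bond order at the transition state of the exo ortho path, and C5-C1 has made 23% of its change in bond order.

The meta pair has different bonds to follow. C6-C1 has made 29% of its change in bond order at the transition state of the endo meta path, and C5-C4 has made 37% of its change in bond order. Next to those, C6-C1 has made 30% of its change in bond order at the transition state of the exo meta path, and C5-C4 has made 39% of its change in bond order.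

How high are the four barriers? For the energies, unless something else is named, an energy here is an electronic energy at ωB97M-V/def2-TZVP on geometries from B3LYP-D3(BJ)/def2-SVP in the gas phase, and a barrier is counted from the separated molecules. Lined up, in rising order of the barrier in electronic energy above the separated molecules at ωB97M-V/def2-TZVP//B3LYP-D3(BJ)/def2-SVP in the gas phase: the endo ortho path, 12.5 kcal/mol, and the exo ortho path, 12.7 kcal/mol, about the same; the endo meta path, 14.6 kcal/mol, and the exo meta path, 14.7 kcal/mol, about the same.

Endo against exo in the ortho pair: the barrier in electronic energy above the separated molecules at ωB97M-V/def2-TZVP//B3LYP-D3(BJ)/def2-SVP in the gas phase of the exo ortho path and that of the endo ortho path lie 0.2 kcal/mol apart, which counts as about the same. The endo ortho path and the exo ortho path lie too close to name a winner. Now across the ortho and meta split, endo with endo: the barrier in electronic energy above the separated molecules at ωB97M-V/def2-TZVP//B3LYP-D3(BJ)/def2-SVP in the gas phase of the endo meta path lies 2.1 kcal/mol above that of the endo ortho path. The remaining comparison, with the exo meta structure: the barrier in electronic energy above the separated molecules at ωB97M-V/def2-TZVP//B3LYP-D3(BJ)/def2-SVP in the gas phase of the exo meta path lies 2.2 kcal/mol above that of the endo ortho path. Over the whole series the spread comes to a range of 2.2 kcal/mol between the lowest and the highest value of the barrier in electronic energy above the separated molecules at ωB97M-V/def2-TZVP//B3LYP-D3(BJ)/def2-SVP in the gas phase in the series.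

What sets the transition states apart? One question at a time. Where do they sit along the path? The transition state is early in all four paths.

Which new bond has come further on the ortho paths? C6-C4 is further along than C5-C1 at the transition state of the endo ortho path, and C6-C4 is further along than C5-C1 at the transition state of the exo ortho path.

And the charges on the two alkene carbons, path by path? The endo ortho structure has C1 with a charge of -0.20 e at the transition state of the endo ortho path and C4 with a charge of -0.16 e. The exo ortho structure has C1 with a charge of -0.21 e at the transition state of the exo ortho path and C4 with a charge of -0.15 e. The endo meta structure has C1 with a charge of -0.17 e at the transition state of the endo meta path and C4 with a charge of -0.19 e. The exo meta structure has C1 with a charge of -0.19 e at the transition state of the exo meta path and C4 with a charge of -0.18 e.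

Last stop, the four products against the separated starting structures: in rising order of the reaction energy in electronic energy between the separate, relaxed molecules of the two sides at ωB97M-V/def2-TZVP//B3LYP-D3(BJ)/def2-SVP in the gas phase: the exo ortho path, -51.0 kcal/mol; the endo ortho path, -49.0 kcal/mol, and the exo meta path, -48.7 kcal/mol, about the same; the endo meta path, -47.3 kcal/mol.

Does the reaction energy go along with the barrier here?

Among the four paths, in every pair that differs in both, the lower barrier in electronic energy above the separated molecules at ωB97M-V/def2-TZVP//B3LYP-D3(BJ)/def2-SVP in the gas phase goes with the lower reaction energy between the separate, relaxed molecules of the two sides; in one further pair the barrier differs though the reaction energy does not.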